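Look at the reaction as drawn: `CC[C-:8]([CH:9]=[CH2:4])[N+:6]#[C:2]C>>CC[C:8]1=[CH:9][CH2:4][C:2](C)=[N:6]1`. Start on the left, with what sits on the atoms that react. C8 carries an ethyl group and is also bonded to N6 and to C9. C9 carries one hydrogen and is doubly bonded to C4, a methylene end with two hydrogens. And N6? It carries no group of its own: C8 stands on one side of it, and on the other side stands C2, joined by a triple bond. What does C2 carry? A methyl group. That makes two alkyl groups on the reacting atoms, the ethyl group on C8 and the methyl group on C2. Now the formal charges: C8 is drawn with a negative charge and N6 with a positive one. As drawn, from left to right, this step is a 1,5-electrocyclisation of a C-vinyl nitrile ylide.

Let us walk through it together. Read the reactant as a chain of five atoms: C4, C9, C8, N6, C2. You will find no ring anywhere in this molecule, and C4 and C2 stand at the two ends of the chain. Now turn to the right-hand side. Which bond is new? C2-C4 forms, and it joins the two ends of the chain. Does any bond break? As drawn, none does: every pair of atoms bonded on the left is still bonded on the right. What changes, then, is how the bonds are drawn. C8-C9 rises to a double bond. C9-C4 drops to a single bond. The carbon-nitrogen triple bond of the reactant appears in the product as a carbon-nitrogen double bond.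

What has become of the charges? The product is drawn with none. Does any hydrogen move? Count them: C4 is a methylene carbon on both sides, and C9 bears its one hydrogen on both sides. The ethyl group stays on C8 and the methyl group stays on C2. The product as drawn is a five-membered ring of four carbons and one nitrogen, and it carries both alkyl groups.

Counted from the minimum at the reactant end of the path, the energies are electronic, at B3LYP-D3(BJ)/def2-SVP in the gas phase; how far a bond has come is measured by the share made of its change in Wiberg bond order from end to end of the path. This step's barrier is 11.7 kcal/mol and its reaction energy -43.9 kcal/mol. The saddle point in numbers: C2-C4 2.45 Å (bond order 0.32). There the forming bond has come 25% of its way; in its class, 66 steps computed alike, the median is 25% and eight of ten lie between 24% and 25%: this step lies at the upper edge of that span, within a point of its end. Halved at the median of their reaction energies, -42.9 kcal/mol, these steps show a median of 24% at the saddle points of the more downhill half and of 25% in the other half: within a point of each other: in this class the two halves do not part; this step is of the more downhill half. Over 154 classes computed alike the classes' saddle points lie at a median of 26% in the most downhill third of the classes, by their median reaction energies (-108.0 kcal/mol to -35.0 kcal/mol), of 39% in the middle third and of 51% in the third at the uphill end (-10.0 kcal/mol to +38.3 kcal/mol); this step's class, at -42.9 kcal/mol, stands in the first third; for related steps textbooks know this direction, the more downhill the earlier the saddle point, as the Hammond postulate. Eight of ten or more of the steps of this step's class keep within one point of its median; allow for as much on a next step of the class. B3LYP-D3(BJ)/def2-SVP puts this step's reaction energy too high: on the same geometries ωB97M-V/def2-TZVP gives -53.2 kcal/mol. At ωB97M-V/def2-TZVP the median reaction energy for this step's class would be about -51 kcal/mol in place of -42.9 kcal/mol.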